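What exactly changes in this ketone when it gives up carbon monoxide, and what stands on the atoms involved?

In the drawing `COC(=O)[C:7]1=[C:8](c2ccccc2)[CH2:2][C:6](=[O:3])[CH2:5]1>>COC(=O)[C:7]([C:8](c1ccccc1)=[CH2:2])=[CH2:5].[C-:6]#[O+:3]`, the carbonyl carbon C6 carries O3 and stands between two methylene groups, C2 and C5. The step drawn here, read from left to right, is a cheletropic loss of carbon monoxide from a cyclic ketone to a diene.

Take the left side. The reactant `COC(=O)[C:7]1=[C:8](c2ccccc2)[CH2:2][C:6](=[O:3])[CH2:5]1` is a ketone whose five-membered ring holds only carbon atoms. Beyond the methylene groups lies the ring double bond C8-C7. C8 bears a phenyl group and is bonded to C2, and C7 bears a methyl ester group and is bonded to C5.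

The right side holds two molecules. One is the open-chain diene `C=C(C(=C)c1ccccc1)C(=O)OC`, and the other is carbon monoxide, `[C-:6]#[O+:3]`, made up of C6 and O3 alone.

Now compare the two sides bond by bond. Two bonds are gone: C2-C6 breaks and C5-C6 breaks, which opens the ring and strips C6 of both its carbon partners. No pair of atoms that was unconnected on the left is connected on the right. The remaining changes in the drawing are changes of bond order. C2-C8 rises to a double bond, C7-C5 rises to a double bond, and C8-C7 drops to a single bond. C2 and C5 are the two terminal carbons of the diene. C6-O3, drawn double in the ketone, is drawn triple in carbon monoxide, where C6 bears a formal negative charge and O3 a formal positive one.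

Only the level of the energy changes: the geometries are those of B3LYP-D3(BJ)/def2-SVP; a reaction energy is the difference between the separate, relaxed molecules of the two sides; the comparison is of electronic energies in the gas phase. From B3LYP/def2-SVP to B3LYP-D3(BJ)/def2-SVP this step's reaction energy goes from 29.9 kcal/mol to 32.4 kcal/mol: the reaction energy shifts by +2.5 kcal/mol. Over 454 counted steps of this class, the same change of level shifts the reaction energy by +3.7 kcal/mol in the median, by +2.7 kcal/mol to +4.2 kcal/mol in eight of ten; this step is among those counted and lies under that span. For a further step of this class, the reaction energy at B3LYP-D3(BJ)/def2-SVP is estimated as the one at B3LYP/def2-SVP plus 3.7 kcal/mol; the margin is 1.0 kcal/mol, as far as that span reaches from the median; the margin tells how well the one level can stand in for the other in this class, not how accurate either is. Applied to this step, the rule turns 29.9 kcal/mol into 33.6 kcal/mol (plus 3.7 kcal/mol), against 32.4 kcal/mol at B3LYP-D3(BJ)/def2-SVP; 1.2 kcal/mol apart, outside the margin. This step's reaction energy is better taken from ωB97M-V/def2-TZVP, which on the same geometries gives +25.4 kcal/mol.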